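What bonds change in `O=C([O-])c1cn(C2CC2)c2nc(N3C[C@H]4C[C@@H]3C[S@+:4]4[O-:5])c(F)cc2c1=O.C(=C)[CH2:1][Br:3]>>C=C[CH2:1][O:5][S@@+:4]1C[C@H]2C[C@@H]1CN2c1nc2c(cc1F)c(=O)c(C(=O)[O-])cn2C1CC1.[Br-:3]`, what does the transition state look like, and how high is the barrier?

In the substrate, O5 is the anionic oxygen on the cationic sulfur S4, and S4 is a member of the bridged ring system that also holds the amine nitrogen. That nitrogen is attached to the fluorinated ring. The substrate also carries a carboxylate group on the fused ring system and is an anion overall, whereas the allyl bromide is neutral. In the allyl bromide, C1 is a methylene carbon that bears Br3 and is bonded to the vinyl group.

As drawn, the step is a substitution of halide by an anion.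

One bond forms, O5-C1, and one breaks, C1-Br3. In the product, O5 links S4 to C1, and Br3 stands as a bromide anion.

How long are these two bonds at the saddle point? The allyl bromide has C1-Br3 of length 1.97 Å at the start of the path. The calculation finds lengths of 1.80 Å for O5-C1 and 2.67 Å for C1-Br3 at the saddle point. The optimised product has O5-C1 of length 1.46 Å at the end of the path.

What do the bond orders say of the same structure? Here, the charges and the Wiberg bond orders come from GFN2-xTB. The transition state has a bond order of 0.42 for O5-C1 in the transition structure and a bond order of 0.34 for C1-Br3. What of S4-O5, the bond on the reacting oxygen? The computed structure has a bond order of 1.50 for S4-O5.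

Which partner gives electrons? On this question, the substrate has given up charge at the transition state, and the allyl bromide has taken up charge at the transition state.

How high does the barrier lie, and where does the step come out? For the energies, the measure is gas-phase free energy (298 K, 1 atm, Grimme's treatment of low modes), from the separated molecules, save where noted.

Both energies and geometries come from OrbMol v2 (a neural network potential).

The calculation puts the climb at a 40.6 kcal/mol barrier. For the step as a whole, the computed result is a reaction energy that comes to 69.2 kcal/mol between the separate, relaxed molecules of both sides. A single starting conformer lies behind the barrier. The potential mimics ωB97M-V in def2-TZVPD.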